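I begin with the drawing: `CC(C)(C)C[C@@:8]1([N:6](C)C)[N:5]=[N:9]1>>CC(C)(C)C[C:8][N:6](C)C.[N:5]#[N:9]`. C8 carries two groups outside the ring: the dimethylamino group through N6, and a methylene that leads on to a tert-butyl group. The left side holds one three-membered ring. Its atoms are C8, N5 and N9, and N5 and N9 are doubly bonded to each other. On the right, C8 has two neighbours, the nitrogen N6 and the methylene carbon. N5 and N9 leave as a triply bonded molecule. The step drawn here, read from left to right, is a loss of dinitrogen from a diazirine to a carbene.

I write down the bookkeeping. Two bonds break as drawn: C8-N5 and C8-N9. I take their starting point from the optimised ring, which has C8-N5 measuring 1.47 Å at the reactant end of the path and C8-N9 measuring 1.49 Å. The open questions are clear to me now. How far has each ring bond stretched at the saddle point? Where does that point lie between the two ends? Does N6 take part? How high is the climb, and where does the step end?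

Lengths come to hand directly. The transition state has C8-N5 at 1.67 Å and C8-N9 at 1.97 Å at the transition state. I need a second gauge for these two bonds, so I fix my terms: by bond order is meant the Wiberg bond order in the IAO basis, by charge the IAO charge, at B3LYP-D3(BJ)/def2-SVP. The bond order of C8-N5 at the transition state, 0.74, is larger than that of C8-N9, 0.53. I convert that into progress: C8-N5 stands at 22% of its change in bond order at the transition state, and C8-N9 stands at 41% of its change in bond order. C8-N9 is further along than C8-N5 at the transition state. I take the pair as a whole next: the two breaking bonds have made 32% of their change in bond order on average at the transition state, and the transition state is early.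

Which motion carries the molecule across the saddle point? The computed mode is a single imaginary frequency of 550i cm-1, and C8-N9 makes up 62% of the stretching of the two breaking bonds in the imaginary mode.

I turn to the amino nitrogen. The same structure has N6-C8 with a bond order of 1.33 at the transition state. Does C8 take up electrons as the ring opens? The charges are 0.23 e on C8 at the reactant end of the path and 0.07 e on C8 at the transition state.

Does anything lie between the ring and the carbene? In the calculation, the path has a single stage.

That leaves the energies. I fix the convention: barriers are counted from the reactant at its lowest located minimum; unless something else is named they are given in electronic energy, in the gas phase, at ωB97M-V/def2-TZVP//B3LYP-D3(BJ)/def2-SVP. The step has a barrier in electronic energy above the reactant at its lowest located minimum at ωB97M-V/def2-TZVP//B3LYP-D3(BJ)/def2-SVP in the gas phase that comes to 18.7 kcal/mol. Beyond the saddle point, it closes with a reaction energy in electronic energy between the separate, relaxed molecules of the two sides at ωB97M-V/def2-TZVP//B3LYP-D3(BJ)/def2-SVP in the gas phase that comes to -22.0 kcal/mol.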